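The forecaster saw the drawn structures and knew which bonds change; it saw no number of the calculation, neither an energy nor a length. The reaction as it was drawn: `[C@]12(NNC(N1)=S)[C@@H]1CCC[C@H]2[C@H]([N:7](CCC[CH2:9][Br:6])[C@@H]1c1ccc(Br)cc1)c1ccc(Br)cc1>>c1cc([C@@H]2[C@@H]3[C@]4(NNC(=S)N4)[C@@H](CCC3)[C@@H](c3ccc(Br)cc3)[N+:7]23CCC[CH2:9]3)ccc1Br.[Br-:6]`. What happens here is a displacement of bromide by an amine of the same chain, which closes a ring. N7 carries a chain of four carbons that ends at C9, and C9 bears Br6. N7-C9 forms and C9-Br6 breaks. The reactant is neutral. In the product a new five-membered ring holds a positively charged nitrogen, with bromide as the counterion.

The forecaster reasoned that a neutral molecule making two charges would get no help in the gas phase, and it expected that to push the barrier up. Bromide as a good leaving group and an open primary carbon should help. The tether should keep the approach from being linear, and that bend should cost some energy. The forecaster pictured the new ring pressed against the bromophenyl groups flanking N7, and it expected that to add to the barrier. The departing bromide might find some stabilisation from the aryl groups and the thiocarbonyl ring, which would offset some of that penalty. The forecaster concluded with one figure for the barrier after weighing these effects. It expected a late transition state, with the carbon-bromine bond strongly stretched. The forming bond should be clearly longer than in the product, but the tether should hold the nitrogen close, so that bond would be advanced too.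

Now the calculation. For everything below, barriers start from the reactant-side minimum, as gas-phase electronic energy. Behind the structures and energies stands OrbMol v2, a neural network potential.

How high is the climb? The calculation assigns the step a barrier that comes to 35.3 kcal/mol. The blind forecast of 27.0 kcal/mol for the barrier was 8.3 kcal/mol too low. The step also carries a reaction energy that comes to 8.1 kcal/mol between the minima at either end, where the products stay together as an ion pair. The path started from one starting conformer.

On to the geometry. The bond orders are Wiberg values, taken from GFN2-xTB. For the carbon-bromine bond, next comes C9-Br6 measuring 1.95 Å in the path's first minimum. Beside that stand a bond order of 0.50 for C9-Br6 in the transition structure and C9-Br6 measuring 2.54 Å in the transition structure. The forecast of 2.55 Å for C9-Br6 turned out 0.01 Å too long.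

For the nitrogen side, the optimised structures give N7-C9 at 1.52 Å at the path's end. They also give a bond order of 0.38 for N7-C9 at the saddle and N7-C9 measuring 1.97 Å at the saddle point. The forecast of 2.03 Å for N7-C9 lay 0.06 Å too long. The potential approximates ωB97M-V with def2-TZVPD. The reaction energy is uphill only because nothing solvates the ions in the gas phase: in a polar solvent such a ring closure runs downhill, to the ammonium salt.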